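Let us start with the bonds that have to be made and broken in `CC[C:3](=O)[O:9]/[CH:7]=[N:5]/c1cccc(C(F)(F)F)c1>>CC[C:3](=O)[N:5](c1cccc(C(F)(F)F)c1)[CH:7]=[O:9]`: N5-C3 forms and O9-C3 breaks. Where does C3 sit on each side? On the left you see the carbonyl carbon C3, with its ethyl group, joined to O9, and O9 joined to C7. On the right C3 is joined to N5, which also carries C7 and the aryl ring with the trifluoromethyl group. And what becomes of C7? C7-N5 drops to a single bond and C7-O9 rises to a double bond. C7 carries its hydrogen on both sides. The step drawn here, read from left to right, is a Mumm rearrangement.

You find the saddle point and the minima on both sides optimised at B3LYP-D3(BJ)/def2-SVP. On those geometries, PBE0-D3(BJ)/def2-TZVP and ωB97X-D/def2-SVP are single points. Two questions now lie open. How high is the barrier for moving C3 from O9 to N5? And how far does that number differ from one level to the next? Before we answer, you need one convention. Unless the sentence names something else, read every energy as electronic energy at B3LYP-D3(BJ)/def2-SVP in the gas phase and every barrier as measured from the reactant at its lowest located minimum.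

Take the shifts ahead of the barriers themselves, in the order in which you have just heard the levels. Going from B3LYP-D3(BJ)/def2-SVP to PBE0-D3(BJ)/def2-TZVP//B3LYP-D3(BJ)/def2-SVP, in electronic energy in the gas phase, moves the barrier, counted from the reactant at its lowest located minimum, by 0.2 kcal/mol: the two values count as about the same. And the third level? Going from B3LYP-D3(BJ)/def2-SVP to ωB97X-D/def2-SVP//B3LYP-D3(BJ)/def2-SVP, in electronic energy in the gas phase, raises the barrier, counted from the reactant at its lowest located minimum, by 2.7 kcal/mol.

Now you can write down the barriers in that order, opening with the geometry's own level. The calculation starts at a barrier of 22.0 kcal/mol at B3LYP-D3(BJ)/def2-SVP in the gas phase, in electronic energy, above the reactant at its lowest located minimum. The next level gives a barrier of 22.2 kcal/mol at PBE0-D3(BJ)/def2-TZVP//B3LYP-D3(BJ)/def2-SVP in the gas phase, in electronic energy, above the reactant at its lowest located minimum. The third gives a barrier of 24.7 kcal/mol at ωB97X-D/def2-SVP//B3LYP-D3(BJ)/def2-SVP in the gas phase, in electronic energy, above the reactant at its lowest located minimum.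

Now look at the other end of the step, the product with C3 and C7 both on N5. What is the energy of the whole step? The geometry's own level gives a reaction energy of -12.8 kcal/mol at B3LYP-D3(BJ)/def2-SVP in the gas phase, in electronic energy, between the reactant and the product, each at its lowest located minimum. Next stands a reaction energy of -11.0 kcal/mol at PBE0-D3(BJ)/def2-TZVP//B3LYP-D3(BJ)/def2-SVP in the gas phase, in electronic energy, between the reactant and the product, each at its lowest located minimum. The third level closes with a reaction energy of -14.4 kcal/mol at ωB97X-D/def2-SVP//B3LYP-D3(BJ)/def2-SVP in the gas phase, in electronic energy, between the reactant and the product, each at its lowest located minimum.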